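`C1CC1[NH2+:6][BH3-:1].CC(C)[N:7]=[CH2:3]>>C1CC1[NH:6][BH2:1].CC(C)[NH:7][CH3:3]`

`C1CC1[NH2+:6][BH3-:1].CCC[N:7]=[CH2:3]>>C1CC1[NH:6][BH2:1].CCC[NH:7][CH3:3]`

The pair shown is made of two reactions of a single class: from left to right as drawn, a transfer of two hydrogens from an amine borane to an imine each time.

The single change between the two structures is the group on N7: isopropyl in the isopropyl member, propyl in the propyl member. In the isopropyl member N7 holds the central carbon of its three-carbon group, and in the propyl member it holds the end carbon of an unbranched chain. That group stands directly on N7, an atom whose bonds change, on the left-hand side and on the right-hand side alike.

On the left-hand side of each reaction stand two molecules. One is the amine borane, where N6 carries a positive formal charge, H6 and a cyclopropyl ring, and B1 carries a negative formal charge, H1 and two further hydrogens. The other is the imine, with a methylene end, C3, doubly bonded to N7. On the right-hand side stand two neutral molecules: the boron compound of N6 and B1, which no longer holds H6 and H1, and a secondary amine. Two bonds are new, H6-N7 and H1-C3; two are gone, H6-N6 and B1-H1. C3-N7 drops to a single bond, so C3 is now a methyl group on N7.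

One definition serves both members: right-hand side less left-hand side, taken between the separate, relaxed molecules of the two sides; reaction energies are ranked with their signs, the more negative being the lower, and not ranked at 1.0 kcal/mol or less apart; gas phase and electronic energy are common to the four reaction energies; the same structures, those optimised at B3LYP-D3(BJ)/def2-SVP, are used at both levels. At B3LYP/def2-SVP the reaction energy of the isopropyl member is -30.4 kcal/mol and that of the propyl member -31.5 kcal/mol, so that the propyl member lies 1.1 kcal/mol lower. At B3LYP-D3(BJ)/def2-SVP, -29.7 kcal/mol is computed as the reaction energy of the isopropyl member, -30.3 kcal/mol as that of the propyl member: a difference of 0.6 kcal/mol, too close to call. Run the propyl member's reaction forwards and the isopropyl member's backwards, on paper: the energy of that exchange is the propyl member's reaction energy less the isopropyl member's. The isopropyl member's reaction energy shifts by +0.7 kcal/mol between B3LYP/def2-SVP and B3LYP-D3(BJ)/def2-SVP; the propyl member's shifts by +1.2 kcal/mol; the difference was -1.1 kcal/mol and becomes -0.6 kcal/mol: a change of 0.5 kcal/mol. From 125 reactions of this class 151 pairs were formed and counted: a pair's difference changes by a median of 0.2 kcal/mol, against 0.3 kcal/mol for a reaction energy alone, both as sizes; in eight pairs out of ten the change is 0.7 kcal/mol or less; of 97 pairs with a lower member at B3LYP/def2-SVP, that member is still the lower at B3LYP-D3(BJ)/def2-SVP in 89, the other one in none, and the call is too close in 8; this pair was itself counted. For one more pair from the class, the difference at B3LYP-D3(BJ)/def2-SVP can be put equal to the one at B3LYP/def2-SVP, a rule that is off by 0.7 kcal/mol or less eight times out of ten; in 89 of the 97 ranked pairs the lower member stays the same; single reaction energies are shifted more, but less than twice as much: 0.3 kcal/mol against 0.2 kcal/mol in the median; the counts compare one setting with the other and give no verdict on either level. This pair's own difference changes by 0.5 kcal/mol between the two settings, within the rule's 0.7 kcal/mol; the propyl member lies lower at B3LYP/def2-SVP, while at B3LYP-D3(BJ)/def2-SVP no lower member can be named.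

How often such an estimate holds was counted on some computed cases of the class; for further cases it may hold less often.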